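In `CC[CH:4]=[O+:8][BH-:6](C)C>>CC[CH2:4][O:8][B:6](C)C`, C4 carries an ethyl group and one hydrogen and stands double-bonded to O8, which bears a formal positive charge. O8 is bonded to B6, which bears a formal negative charge and carries two methyl groups and H6. On the right, the former H6 stands on C4, and neither O8 nor B6 carries a formal charge.

As drawn, from left to right, this step is a hydride shift from boron to carbon in the Lewis adduct of a borane and a carbonyl compound.

The H6-C4 bond forms, the B6-H6 bond breaks, and C4-O8 drops to a single bond.

The forecaster reasoned that the cationic oxygen would leave C4 a good hydride acceptor. It reasoned that the two methyl groups would make the hydride on B6 easy to release. The forecaster expected charge separation in the reactant and the early build-up of a strong boron-oxygen bond to keep the cost of the shift low. The forecaster expected a weak boron-hydride bond and a carbon-oxygen pi bond to be traded for a strong carbon-hydrogen bond and a very strong covalent boron-oxygen bond. It concluded that the reaction energy should be strongly negative.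

How high, then, is the barrier, and what does the figure refer to? What follows is electronic energy at ωB97M-V/def2-TZVP on geometries from B3LYP-D3(BJ)/def2-SVP in the gas phase wherever nothing else is named, with each barrier counted from the reactant at its lowest located minimum. The step faces an 11.6 kcal/mol barrier in electronic energy above the reactant at its lowest located minimum at ωB97M-V/def2-TZVP//B3LYP-D3(BJ)/def2-SVP in the gas phase. The blind forecast of 12.0 kcal/mol for the barrier in electronic energy above the reactant at its lowest located minimum at ωB97M-V/def2-TZVP//B3LYP-D3(BJ)/def2-SVP in the gas phase was 0.4 kcal/mol too high, which counts as a hit.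

The barrier can also be counted from a second starting point, the end of the path itself. There the calculation finds an 11.4 kcal/mol barrier in electronic energy above the minimum at the reactant end of the path at ωB97M-V/def2-TZVP//B3LYP-D3(BJ)/def2-SVP in the gas phase.

The level of theory is the next thing to vary. Keeping the structures of the saddle point and of the minima on both sides as B3LYP-D3(BJ)/def2-SVP gave them, the barrier in electronic energy above the reactant at its lowest located minimum in the gas phase is 12.8 kcal/mol at B3LYP-D3(BJ)/def2-SVP, 10.6 kcal/mol at PBE0-D3(BJ)/def2-TZVP, 11.4 kcal/mol at ωB97X-D/6-311+G(d,p), 11.5 kcal/mol at ωB97X-D/def2-TZVP and 11.6 kcal/mol at ωB97M-V/def2-TZVP. Each of these figures can also be read as a shift from the level that supplied the geometries. Going from B3LYP-D3(BJ)/def2-SVP to PBE0-D3(BJ)/def2-TZVP//B3LYP-D3(BJ)/def2-SVP, in electronic energy in the gas phase, lowers the barrier, counted from the reactant at its lowest located minimum, by 2.2 kcal/mol. Two further shifts start from that same level: going from B3LYP-D3(BJ)/def2-SVP to ωB97X-D/6-311+G(d,p)//B3LYP-D3(BJ)/def2-SVP, in electronic energy in the gas phase, lowers the barrier, counted from the reactant at its lowest located minimum, by 1.4 kcal/mol, and going from B3LYP-D3(BJ)/def2-SVP to ωB97X-D/def2-TZVP//B3LYP-D3(BJ)/def2-SVP, in electronic energy in the gas phase, lowers the barrier, counted from the reactant at its lowest located minimum, by 1.3 kcal/mol.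

Solvent models come last, two for each of two media. Going from the gas phase to a conductor-like polarizable continuum model of acetonitrile at B3LYP-D3(BJ)/def2-SVP, in electronic energy, raises the barrier, counted from the reactant at its lowest located minimum, by 3.2 kcal/mol, and going from the gas phase to the SMD (solvation model based on density) continuum model of acetonitrile at B3LYP-D3(BJ)/def2-SVP, in electronic energy, raises the barrier, counted from the reactant at its lowest located minimum, by 3.9 kcal/mol. Going from the gas phase to a conductor-like polarizable continuum model of toluene at B3LYP-D3(BJ)/def2-SVP, in electronic energy, raises the barrier, counted from the reactant at its lowest located minimum, by 1.7 kcal/mol, and going from the gas phase to the SMD (solvation model based on density) continuum model of toluene at B3LYP-D3(BJ)/def2-SVP, in electronic energy, raises the barrier, counted from the reactant at its lowest located minimum, by 1.6 kcal/mol.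

What remains is where the step leads. The step ends with a reaction energy in electronic energy between the minima at the two ends of the path at ωB97M-V/def2-TZVP//B3LYP-D3(BJ)/def2-SVP in the gas phase that comes to -44.6 kcal/mol. The path also shows a reaction energy in electronic energy between the minima at the two ends of the path at B3LYP-D3(BJ)/def2-SVP in the gas phase that comes to -44.8 kcal/mol. The step yields a reaction energy in electronic energy between the separate, relaxed molecules of the two sides at ωB97M-V/def2-TZVP//B3LYP-D3(BJ)/def2-SVP in the gas phase that comes to -44.5 kcal/mol. The blind forecast of -38.0 kcal/mol for the reaction energy in electronic energy between the separate, relaxed molecules of the two sides at ωB97M-V/def2-TZVP//B3LYP-D3(BJ)/def2-SVP in the gas phase was 6.5 kcal/mol too high.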